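`C[N+:6]([C-:3](C1CC1)[CH:5]=[CH2:8])=[CH2:2]>>C[N:6]1[C:3](C2CC2)=[CH:5][CH2:8][CH2:2]1`

`C[Si](C)(C)[C-:3]([CH:5]=[CH2:8])[N+:6](C)=[CH2:2]>>C[Si](C)(C)[C:3]1=[CH:5][CH2:8][CH2:2][N:6]1C`

Read from left to right, both reactions drawn here are of one class: each is a 1,5-electrocyclisation of a C-vinyl azomethine ylide.

The single change between the two structures: the cyclopropyl member has a cyclopropyl ring on C3 where the trimethylsilyl member has a trimethylsilyl group, with silicon bonded to C3 and carrying three methyl groups. Everything else in the two drawings is shared. Each reactant is an open chain of five atoms, C2, N6, C3, C5, C8, neutral overall. N6 carries a methyl group and the formal plus charge and is double-bonded to the methylene end C2. C3 carries the formal minus charge and is joined to N6 and C5. C5 is double-bonded to the methylene end C8. In the reaction the two chain ends meet: C2-C8 forms, and no bond breaks. N6-C2 drops to a single bond, C5-C8 drops to a single bond, and C3-C5 rises to a double bond. The varied group sits on C3, the middle atom of the chain: C3 is neither end of the new bond, and it stands two bonds away from both C2 and C8. Each product is a neutral five-membered ring of N6, C3, C5, C8 and C2, with the methyl group on N6 and the varied group on C3, one end of the ring double bond.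

For either member a barrier is the height above the reactant at its lowest located minimum; which barrier is the lower is said only for gaps over 1.0 kcal/mol; the geometries come from the gas phase for both media; the barriers are given in electronic energy, all of them at B3LYP-D3(BJ)/def2-SVP.

In the gas phase the calculation gives 12.7 kcal/mol for the cyclopropyl member and 9.2 kcal/mol for the trimethylsilyl member; the gap is 3.5 kcal/mol, and the lower barrier is the trimethylsilyl member's.

The cyclopropyl member's barrier stands at 12.6 kcal/mol and the trimethylsilyl member's at 9.6 kcal/mol in a conductor-like polarizable continuum model of toluene, a gap of 3.0 kcal/mol with the trimethylsilyl member as the lower.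

Between the gas phase and the conductor-like model of toluene the two barriers move by -0.1 kcal/mol (the cyclopropyl member) and +0.4 kcal/mol (the trimethylsilyl member); taken as the trimethylsilyl member's barrier less the cyclopropyl member's, the gap is -3.5 kcal/mol in the gas phase and -3.0 kcal/mol in the conductor-like model of toluene, a move of 0.5 kcal/mol.

Across 141 counted pairs of 99 reactions in this class, a gap moves by 0.2 kcal/mol in the median where a barrier moves by 0.2 kcal/mol (sizes alone), and by 0.5 kcal/mol or less in eight pairs of ten; 72 of the pairs have a gap that is called in the gas phase: in the conductor-like model of toluene the order is kept in 62 of these, turned round in none and too close to call in 10; the count takes in this pair too.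

When a further pair of the class is taken up, take the gap in the gas phase as the estimate of the gap in the conductor-like model of toluene, usually to within 0.5 kcal/mol; a barrier by itself moves by 0.2 kcal/mol in the median, no further than a gap (0.2 kcal/mol); what is counted is what the change of medium does to a pair's gap, not the error of the continuum model.

Here the gap moves by 0.5 kcal/mol, which is within the allowance of 0.5 kcal/mol; the order of the two holds, with the trimethylsilyl member the lower in the gas phase as in the conductor-like model of toluene.

How often such an estimate holds was counted on some computed cases of the class; for further cases it may hold less often.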